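The bonds to be made in `C[C:1]#[N+:8][CH2-:2].C[C:7](C1CC1)=[CH2:6]>>C[C:1]1=[N:8][CH2:2][C@@:7](C)(C2CC2)[CH2:6]1` are C1-C6 and C2-C7; no bond is drawn as breaking.

As drawn, from left to right, this step is a 1,3-dipolar cycloaddition of a nitrile ylide to an alkene.

Which atoms of the ylide react? Its chain runs C1, N8, C2. C1 carries a methyl group and is joined to N8 by a triple bond. N8 bears the positive formal charge, and C2, a methylene end, bears the negative one. The two ends of this chain, C1 and C2, are the reacting carbons.

Which atoms of the alkene react? C6 is a terminal methylene, double-bonded to C7, and C7 carries a methyl group and a cyclopropyl group.

What does the product look like? C1-C6 and C2-C7 close a five-membered ring of C1, N8, C2, C7 and C6. C6-C7 drops to a single bond, and the triple bond at N8 becomes a double bond from N8 to C1. The product carries no formal charge. C7 has four different substituents in the product, which is drawn with one configuration at that carbon.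

Every barrier here is an electronic energy at B3LYP-D3(BJ)/def2-SVP; the geometries are those optimised in the gas phase, and a solvent model enters by single-point energies on them; barriers are heights above the separated molecules.

This step's barrier stands at 6.1 kcal/mol in the gas phase and at 7.1 kcal/mol in a conductor-like polarizable continuum model of toluene: a change of +1.0 kcal/mol.

Across the 166 steps counted in this class, eight of ten shifts lie from +0.5 kcal/mol to +1.5 kcal/mol, around a median of +1.0 kcal/mol; this step is one of the counted; it lies within that span.

When a further step of the class is taken up, the barrier in the gas phase plus 1.0 kcal/mol serves as the estimate of the one in the conductor-like model of toluene; the margin that goes with the estimate is 0.5 kcal/mol, the farthest that the span runs from its median; that margin is on the change of medium alone.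

For the step at hand, 6.1 kcal/mol plus 1.0 kcal/mol gives 7.1 kcal/mol, the very value computed in the conductor-like model of toluene, to the tenth; had nothing been added, 1.0 kcal/mol would lie between the two.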